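`[CH:7]#[N+:8][S-:3].CO[C@@H](C)[CH:4]=[O:6]`

How high is the barrier for making C7-O6 and S3-C4 while C7-N8 and O6-C4 lose bond order in the step `[CH:7]#[N+:8][S-:3].CO[C@@H](C)[CH:4]=[O:6]>>CO[C@@H](C)[C@H:4]1[S:3][N:8]=[CH:7][O:6]1`, and how far does that barrier depend on the calculation? The step drawn here, read from left to right, is a 1,3-dipolar cycloaddition of a nitrile sulfide to a carbonyl group.

C7-O6 and S3-C4 are the two new bonds, and each joins one molecule to the other. No bond breaks. C7-N8, drawn as a triple bond in the nitrile sulfide, drops to a double bond, and O6-C4 drops to a single bond. The nitrile sulfide is a chain of three heavy atoms: C7 bears one hydrogen, N8 carries the formal positive charge and S3 carries the formal negative charge. Its two ends, C7 and S3, take up the new bonds, and N8 stays between them with the same two neighbours.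

The partner is an aldehyde. Its carbonyl carbon C4 bears one hydrogen and is joined to a stereocentre that carries a methoxy group, a methyl group and a hydrogen. No bond at that stereocentre changes. O6 is the carbonyl oxygen and has C4 as its only neighbour. The pairing as drawn puts the sulfur end of the nitrile sulfide on the carbonyl carbon and the carbon end on the carbonyl oxygen.

The product is a five-membered ring of one sulfur, one nitrogen, one oxygen and two carbons, with the formal charges gone. C4 now bears S3 and O6 beside its hydrogen and side chain, and it is drawn as a new stereocentre.

Counted from the separated molecules: electronic energies, gas phase, geometries from B3LYP-D3(BJ)/def2-SVP throughout. From B3LYP-D3(BJ)/def2-SVP to B3LYP-D3(BJ)/def2-TZVP this step's barrier goes from 2.3 kcal/mol to 4.2 kcal/mol: by +1.9 kcal/mol. In its class, 35 steps computed alike, the same change comes to +3.3 kcal/mol in the median and to between +2.2 kcal/mol and +4.2 kcal/mol in eight of ten: this step lies under the lower end of that span. Add the class's median to a barrier at B3LYP-D3(BJ)/def2-SVP: in eight of ten or more of these steps the sum lay within 1.1 kcal/mol of the barrier at B3LYP-D3(BJ)/def2-TZVP; on a next step of the class allow for as much. This step's own sum, 5.6 kcal/mol, misses its barrier at B3LYP-D3(BJ)/def2-TZVP by 1.4 kcal/mol: more than the allowance; with nothing added the two barriers lie 1.9 kcal/mol apart; this step is itself among the 35 steps counted.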